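`Br[C:6]([CH:4]=[CH2:9])=[CH2:5].C/[N:3]=[CH:1]/C1OCCO1`

Notes on this step, for when I come back to it.

Bromine sits on C6, right next to the methylene end C5. From C6 the chain runs on through C4 to the second methylene end, C9. In the other molecule, the carbon-nitrogen double bond C1-N3 carries a methyl group on N3 and, on C1, a five-membered ring holding two oxygen atoms. As drawn: `Br[C:6]([CH:4]=[CH2:9])=[CH2:5].C/[N:3]=[CH:1]/C1OCCO1>>C[N:3]1[CH2:5][C:6](Br)=[CH:4][CH2:9][C@H:1]1C1OCCO1`.

The step drawn here, read from left to right, is a hetero-Diels-Alder reaction of a diene with a heterodienophile.

Reading the two sides against each other, two bonds form: C9-C1 and C5-N3. C4-C6 rises to a double bond. C9-C4 drops to a single bond, and C6-C5 and C1-N3 each drop to a single bond as well. The product has a six-membered ring, with the bromine still on C6, the methyl group still on N3 and the oxygen ring still on C1.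

What is open: how high is the barrier where the geometries were found? What do other levels give on those geometries? And what do they give for the reaction energy?

The saddle point and the minima on both sides were optimised at B3LYP-D3(BJ)/def2-SVP, and every other level here is a single point on those geometries. At the saddle point the reacting atoms form a ring of six atoms, and the shape is endo.

What follows is electronic energy at B3LYP-D3(BJ)/def2-SVP in the gas phase, with each barrier counted from the separated molecules, wherever nothing else is named. The step starts with a barrier that comes to 17.1 kcal/mol above the separated molecules, in electronic energy at B3LYP-D3(BJ)/def2-SVP in the gas phase. Changing the basis set alone brings a barrier that comes to 23.1 kcal/mol above the separated molecules, in electronic energy at B3LYP-D3(BJ)/def2-TZVP//B3LYP-D3(BJ)/def2-SVP in the gas phase. Changing the functional on the original basis set brings a barrier that comes to 20.9 kcal/mol above the separated molecules, in electronic energy at ωB97X-D/def2-SVP//B3LYP-D3(BJ)/def2-SVP in the gas phase.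

Now the two ends of the step, in the same order. Where the geometries were found, the calculation has a -38.9 kcal/mol reaction energy between the separate, relaxed molecules of the two sides, in electronic energy at B3LYP-D3(BJ)/def2-SVP in the gas phase. The change of basis set brings a -28.8 kcal/mol reaction energy between the separate, relaxed molecules of the two sides, in electronic energy at B3LYP-D3(BJ)/def2-TZVP//B3LYP-D3(BJ)/def2-SVP in the gas phase. The change of functional brings a -46.5 kcal/mol reaction energy between the separate, relaxed molecules of the two sides, in electronic energy at ωB97X-D/def2-SVP//B3LYP-D3(BJ)/def2-SVP in the gas phase.

Back to the barrier, for the shifts, basis set again taken ahead of functional. Set against B3LYP-D3(BJ)/def2-SVP, B3LYP-D3(BJ)/def2-TZVP//B3LYP-D3(BJ)/def2-SVP raises the barrier, counted from the separated molecules, by 6.0 kcal/mol; both barriers are in electronic energy in the gas phase. For the change of functional, set against B3LYP-D3(BJ)/def2-SVP, ωB97X-D/def2-SVP//B3LYP-D3(BJ)/def2-SVP raises the barrier, counted from the separated molecules, by 3.8 kcal/mol; both barriers are in electronic energy in the gas phase. Outside that comparison, ωB97M-V/def2-TZVP, which benchmarks usually find more accurate, gives this step a barrier of 25.0 kcal/mol and a reaction energy of -37.2 kcal/mol on the same geometries.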